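`C[N+:9](=[CH2:7])[N-:3]C(=O)C(F)(F)F.C[C:1]#[C:2]c1ccoc1`

Two bonds have to be made in this step, C7-C1 and N3-C2, and the reaction as drawn is `C[N+:9](=[CH2:7])[N-:3]C(=O)C(F)(F)F.C[C:1]#[C:2]c1ccoc1>>C[N:9]1[CH2:7][C:1](C)=[C:2](c2ccoc2)[N:3]1C(=O)C(F)(F)F`. Two other bonds change in the drawing: C7-N9 drops to a single bond, and C1-C2, a triple bond on the left, stands as a double bond on the right.

One partner, `[CH2:7]=[N+:9](C)[N-:3]C(=O)C(F)(F)F`, carries its formal charges on neighbouring nitrogens: N9 is positive and bears a methyl group as well as the methylene carbon C7, while N3 is negative and bears the trifluoroacetyl group. The other partner, `C[C:1]#[C:2]c1ccoc1`, is an alkyne with a methyl group on C1 and a furan ring on C2. C7 goes to C1 and N3 goes to C2, while N9 stays bonded to both C7 and N3, so the formal charges are gone in the drawn product, `CC1=C(c2ccoc2)N(C(=O)C(F)(F)F)N(C)C1`. The product as drawn holds a five-membered ring. The methyl group of the alkyne and the furan ring stand on the ring double bond, and the trifluoroacetyl group stands on a ring nitrogen. The step drawn here, read from left to right, is a 1,3-dipolar cycloaddition of an azomethine imine to an alkyne.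

The drawing leaves open how high the step climbs, where its transition state stands, and in what sequence the two new bonds are made. From here on, what follows is electronic energy at B3LYP-D3(BJ)/def2-SVP in the gas phase, with each barrier counted from the complex of the two partners, wherever nothing else is named. For the bonds, by bond order is meant the Wiberg bond order in the IAO basis, by charge the IAO charge. In the calculation, the path has a single stage.

How high is the barrier of the step? The calculation finds a barrier that comes to 13.2 kcal/mol above the complex of the two partners, in electronic energy at B3LYP-D3(BJ)/def2-SVP in the gas phase. Beside it stands a barrier that comes to 17.7 kcal/mol above the complex of the two partners, in electronic energy at ωB97M-V/def2-TZVP//B3LYP-D3(BJ)/def2-SVP in the gas phase.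

Where on the path does the transition state lie? The transition state is reached at 24% of the stretch of the path in which the bonds change. Which of the two new bonds has come further at that point? C7-C1 is further along than N3-C2 at the transition state. How far have the two forming bonds come there in bond order? At the transition state the two forming bonds stand, on average, at 25% of their change in bond order; under 40% counts as early and over 60% as late, so it is early; the per cent of the stretch measures something else, the place on the way. Do C7-C1 and N3-C2 change together or one after the other? Along the path C7-C1 changes before N3-C2.

The pair to look at next is C7-C1 and N3-C2. Once 49% of the stretch of the path in which the bonds change lies behind, the electronic energy at B3LYP-D3(BJ)/def2-SVP in the gas phase has come to 3.3 kcal/mol above the complex of the two partners; C7-C1 measures 1.59 Å (bond order 0.86), N3-C2 measures 2.44 Å (0.30). Then the bond to look at is N3-C2. Once 99% of that stretch lies behind, the energy has come to -30.9 kcal/mol; C7-C1 measures 1.52 Å (bond order 0.99), N3-C2 measures 1.56 Å (0.93). From the point at 99% of that stretch the energy has 16.2 kcal/mol yet to fall to the minimum at the product end of the path. The calculation assigns the step a -47.1 kcal/mol reaction energy between the minima at the two ends of the path, in electronic energy at B3LYP-D3(BJ)/def2-SVP in the gas phase.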